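`C1CC([CH2:10]/[CH:7]=[CH:9]\[CH:5]=[CH:6]/[CH:3]=[CH2:11])C1`

What changes in this triene hydrogen shift when the cyclobutyl group on C10 is swapped for a benzyl group?

Let us start with the drawings: the cyclobutyl member is `C1CC([CH2:10]/[CH:7]=[CH:9]\[CH:5]=[CH:6]/[CH:3]=[CH2:11])C1>>C1CC(/[CH:10]=[CH:7]/[CH:9]=[CH:5]\[CH:6]=[CH:3]/[CH3:11])C1`, and the benzyl member is `c1ccc(C[CH2:10]/[CH:7]=[CH:9]\[CH:5]=[CH:6]/[CH:3]=[CH2:11])cc1>>c1ccc(C/[CH:10]=[CH:7]/[CH:9]=[CH:5]\[CH:6]=[CH:3]/[CH3:11])cc1`. The chain runs C10, C7, C9, C5, C6, C3, C11, and C11 is its methylene end. In the cyclobutyl member, a carbon of the four-membered ring is bound directly to C10. In the benzyl member, a methylene carbon is bound to C10, and the phenyl ring hangs on that methylene carbon. H10 sits on C10 at the start and on C11 at the end. H10-C10 breaks and H10-C11 forms. C10-C7, C9-C5 and C6-C3 rise to double bonds, while C7-C9, C5-C6 and C3-C11 drop to single bonds. The group that varies therefore stands on an atom that loses a bond.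

What would one foresee from this alone? The forecaster reasoned that neither group would conjugate directly with the reacting array. It expected the triene geometry and the hydrogen transfer to dominate the transition state, rather than the remote group. The forecaster expected the two barriers to sit very close together, with a slight edge to the cyclobutyl member.

Energies are given in electronic energy at ωB97M-V/def2-TZVP//B3LYP-D3(BJ)/def2-SVP in the gas phase, unless something else is named, and a barrier is counted from the reactant at its lowest located minimum. The blind forecast that the two barriers would come out about the same does not hold: the barrier in electronic energy above the reactant at its lowest located minimum at ωB97M-V/def2-TZVP//B3LYP-D3(BJ)/def2-SVP in the gas phase for the benzyl member, 28.4 kcal/mol, is higher than that for the cyclobutyl member, 26.9 kcal/mol. Going from the cyclobutyl group to the benzyl group, the barrier in electronic energy above the reactant at its lowest located minimum at ωB97M-V/def2-TZVP//B3LYP-D3(BJ)/def2-SVP in the gas phase of the benzyl member lies 1.5 kcal/mol above that of the cyclobutyl member. As for the size of that gap, the blind forecast of 0.6 kcal/mol for the gap between the two barriers in electronic energy above the reactant at its lowest located minimum at ωB97M-V/def2-TZVP//B3LYP-D3(BJ)/def2-SVP in the gas phase came out 0.9 kcal/mol too small.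

Now let us look inside each transition state, taking the breaking bond H10-C10 and then the forming bond H10-C11. By bond order is meant the Wiberg bond order in the IAO basis, by charge the IAO charge, at B3LYP-D3(BJ)/def2-SVP. H10-C11 at the transition state of the cyclobutyl member, 1.39 Å, is longer than H10-C10, 1.35 Å, and at the transition state of the cyclobutyl member, H10-C10 and H10-C11 are about equally far along. H10-C11 at the transition state of the benzyl member, 1.38 Å, and H10-C10, 1.36 Å, are about the same, and H10-C10 and H10-C11 are about equally far along at the transition state of the benzyl member. Setting the pair side by side, the two members are about the same in the H10-C11 distance, the H10-C10 distance, the charge on H10, the charge on C10 and the charge on C11, all at the transition state. On the place of the saddle point along the path, the transition state is central in both members.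

Where does each step end? The reaction energy in electronic energy between the separate, relaxed molecules of the two sides at ωB97M-V/def2-TZVP//B3LYP-D3(BJ)/def2-SVP in the gas phase for the cyclobutyl member, -2.7 kcal/mol, is lower than that for the benzyl member, -1.6 kcal/mol. A second pair of barriers stands beside the first: the barrier in electronic energy above the reactant at its lowest located minimum at B3LYP-D3(BJ)/def2-SVP in the gas phase for the benzyl member, 22.3 kcal/mol, is higher than that for the cyclobutyl member, 20.7 kcal/mol.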